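The bonds that have to be made and broken carry their atom labels in `COC(=O)[c:5]1nc[cH:7][n:3][n:4]1.CCO[C:9]#[CH:2]>>CCO[c:9]1[c:5](C(=O)OC)nc[cH:7][cH:2]1.[N:3]#[N:4]`. As drawn, from left to right, this step is a Diels-Alder reaction of a triazine or pyridazine with an alkyne in which dinitrogen leaves in the same kinetic step. From the saddle point the path followed at this level leads down to the aromatic ring and dinitrogen and passes the bicyclic adduct's geometry without stopping at a minimum.

C5-C9 and C7-C2 are the two new bonds; C5-N4 and N3-C7 are the two that are lost. One reactant, `COC(=O)[c:5]1nc[cH:7][n:3][n:4]1`, is a triazine: a ring of six atoms, three of them nitrogen, with an ester group as its one substituent. The other, `[CH:2]#[C:9]OCC`, is an alkyne with an ethoxy group at one end and a hydrogen at the other. C5 carries the ester group and is bonded to N4, while C7 carries a hydrogen and is bonded to N3. N3 and N4 are neighbours in the ring, so the two bonds that break lie on either side of that pair. C9 carries the ethoxy oxygen, C2 carries the terminal hydrogen, and the triple bond C9-C2 joins them. On the product side, `CCO[c:9]1[cH:2][cH:7]cn[c:5]1C(=O)OC` is a pyridine: a ring of six atoms, one of them nitrogen, with two substituents, an ester group and an ethoxy group, on neighbouring ring carbons. In it C5 and C9 are those ring carbons, and C9-C2 is a ring bond, as is C7-C2. The other product, `[N:3]#[N:4]`, is dinitrogen, built from N3 and N4 alone, with N4-N3 drawn as a triple bond.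

Geometries, harmonic frequencies and energies are all computed at B3LYP-D3(BJ)/def2-SVP in the gas phase; the class is one in which two molecules become two others; a reaction energy here is the product side's energy less the reactant side's, taken between the separate, relaxed molecules of the two sides; 298.15 K, every species an ideal gas at 1 atm. This step's reaction energy is -108.4 kcal/mol in electronic energy and -104.5 kcal/mol in free energy: a correction of +3.9 kcal/mol. Of this correction +1.3 kcal/mol is zero-point energy and thermal enthalpy and +2.6 kcal/mol the entropy term. Over all 2,071 computed steps in which two molecules become two others, whatever their class, none larger than 23 non-hydrogen atoms, the corrections have their median at +1.9 kcal/mol; +0.1 kcal/mol to +3.7 kcal/mol holds four in five; where no class is known, add 1.9 kcal/mol to the electronic reaction energy and keep a margin of 1.8 kcal/mol. A step run backwards has the opposite correction, though, so that estimate holds only for steps like those counted. Among 156 counted steps of this class the median correction is +3.9 kcal/mol; +2.1 kcal/mol to +4.9 kcal/mol holds four in five; the step told here stands inside that range. On a further step of the class the estimate of the reaction energy in free energy is its electronic reaction energy plus 3.9 kcal/mol, give or take 1.8 kcal/mol, that range's farthest reach from its median; neither margin says how accurate a reaction energy is at this level: each measures the spread of the correction. On this step, by the count of molecules alone, -108.4 kcal/mol plus 1.9 kcal/mol gives -106.5 kcal/mol, 2.0 kcal/mol from the computed -104.5 kcal/mol: outside the count's margin of 1.8 kcal/mol. With the class's median, -108.4 kcal/mol plus 3.9 kcal/mol, the estimate for this step, -104.5 kcal/mol, meets the computed value to the tenth; of the two the class's rule lands nearer.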